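Question: in the step `N#CC[N:6]=[N+:9]=[N-:7].CS(=O)(=O)[C:2](C)=[CH2:1]>>CS(=O)(=O)[C@:2]1(C)[N:7]=[N:9][N:6](CC#N)[CH2:1]1`, which bonds change, and how high is the barrier?

The ring of atoms in which the bonds change holds five atoms at the saddle point: N6, N9 and N7 from the azide, C2 and C1 from the alkene. The azide `N#CC[N:6]=[N+:9]=[N-:7]` is a chain of three nitrogens. N6 bears the cyanomethyl group, N9 stands in the middle with a formal positive charge, and N7 stands at the end of the chain with a formal negative charge. The alkene `[CH2:1]=[C:2](C)S(C)(=O)=O` has the carbon-carbon double bond C1-C2. C1 is a methylene end, and C2 bears a methyl group and a methylsulfonyl group.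

The product as drawn tells which end meets which. N6 attaches to the methylene end C1, and N7 attaches to the substituted carbon C2. These two new bonds, N6-C1 and N7-C2, form in the same step. N6-N9 drops to a single bond, and C1-C2 drops to a single bond. N9-N7 is drawn as a double bond on both sides of the arrow. The formal charges on N9 and N7 are gone, for the product is drawn with none.

The product `C[C@:2]1(S(C)(=O)=O)[CH2:1][N:6](CC#N)[N:9]=[N:7]1` is a triazoline, with a five-membered ring of three nitrogens and two carbons. Going round it, N6 is joined to N9, N9 to N7 by the double bond, N7 to C2, C2 to C1, and C1 back to N6. The cyanomethyl group stays on N6, and the methyl and methylsulfonyl groups stay on C2, which now carries four different substituents. Every atom of the two reactants is still present in the product, and no hydrogen changes its place.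

Energies are electronic, at B3LYP-D3(BJ)/def2-SVP; the barrier is counted from the complex of the two partners; each number in a solvent rests on single points at the gas-phase geometries and is set against the gas phase; 0.5 kcal/mol or less counts as about the same. The calculation gives a barrier of 21.6 kcal/mol in the gas phase for this cycloaddition. Acetonitrile lowers the barrier by 1.3 kcal/mol in the conductor-like model and lowers it by 2.3 kcal/mol in SMD. Toluene lowers the barrier by 0.7 kcal/mol in the conductor-like model and lowers it by 1.6 kcal/mol in SMD. In the conductor-like model the barrier comes out 0.6 kcal/mol lower in acetonitrile than in toluene. Charges are IAO charges. The labelled atoms are N6, the azide nitrogen that bears the cyanomethyl group, the middle nitrogen N9, the terminal nitrogen N7, and the alkene carbons C1 and C2; N6-C1 and N7-C2 form, N6-N9 and C1-C2 drop to single bonds, and N9-N7 is drawn double on both sides. At the transition state the labelled atoms bear 0.24 e less charge, signs aside, than at the reactant end of the path. In every 100 steps computed alike whose labelled atoms bear over 0.10 e less charge, signs aside, at the transition state, acetonitrile in the conductor-like model lowers the barrier in 31, raises it in 33 and leaves it about the same in 36: this step belongs to the 31 with the lower barrier; in SMD acetonitrile lowers this step's barrier.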